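Look at the groups around the reacting atoms in `C1CC1[S@:1]([S:5][CH3:7])=[O:8]>>[CH2:7]=[S:5].C1CC1[S:1][OH:8]`. S1 is drawn as a stereocentre and carries the cyclopropyl ring, a double bond to O8, and S5. S5 in turn carries the methyl carbon C7, and H7 is one of that carbon's three hydrogens. The step drawn here, read from left to right, is a syn elimination of a thiosulfinate over five centres, giving a thiocarbonyl compound and a sulfenic acid. Which bonds change between these atoms? H7-C7 breaks and H7-O8 forms, so H7 passes from C7 to O8. S5-S1 breaks as well, and that cuts the molecule in two. What is new in the products? C7-S5 rises to a double bond, which leaves C7 with two hydrogens and S5 with C7 as its sole neighbour. O8 now bears the former H7 and is singly bonded to S1, whose other neighbour is the ring carbon. The geometries come from B3LYP-D3(BJ)/def2-SVP; the barriers, electronic energies in the gas phase, count from the reactant at its lowest located minimum. At M06-2X/def2-TZVP this step's barrier is 28.2 kcal/mol, at ωB97M-V/def2-TZVP 30.4 kcal/mol: a move by +2.2 kcal/mol. Computed alike, 96 steps of its class show a median move of +2.1 kcal/mol; eight of ten moves range from +1.8 kcal/mol to +2.2 kcal/mol: this step lies at the upper edge of that span. The class's median added to the barrier at M06-2X/def2-TZVP estimates the barrier at ωB97M-V/def2-TZVP for a next step computed alike, 0.3 kcal/mol being the allowance: eight of ten or more of the counted steps lay inside. This step's own barriers, 28.2 kcal/mol at M06-2X/def2-TZVP and 30.4 kcal/mol at ωB97M-V/def2-TZVP, differ by 2.2 kcal/mol; after the median is added the sum, 30.3 kcal/mol, stands 0.1 kcal/mol away, within the allowance. The 96 steps counted include this step.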